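The 4-bromophenyl member is drawn as `O=[C:7]1[CH2:2][C@H:5](c2ccc(Br)cc2)[O:8]1>>O=[C:7]=[O:8].Brc1ccc([CH:5]=[CH2:2])cc1`, and the tert-butyl member as `CC(C)(C)[C@@H:5]1[CH2:2][C:7](=O)[O:8]1>>CC(C)(C)[CH:5]=[CH2:2].O=[C:7]=[O:8]`.

Each of the two reactions drawn here, read from left to right, is a loss of carbon dioxide from a beta-lactone ([2+2] cycloreversion to an alkene).

What stays the same in the 4-bromophenyl member and the tert-butyl member is the ring: a four-membered beta-lactone of three carbons and one oxygen. The labels run alike in both. C7 is the carbonyl carbon, O8 is the ring oxygen joined to C7 and C5, C2 is the methylene carbon joined to C7 and C5, and C5 is the ring carbon that bears one hydrogen. Two bonds break in each reaction, C2-C7 and C5-O8, and no bond forms between atoms that were unconnected in the reactant. C2-C5 rises to a double bond, and O8-C7 rises to a double bond. C7 leaves with its two oxygens as carbon dioxide. The one group that differs stands directly on C5, an atom of the broken C5-O8 bond. In the 4-bromophenyl member, C5 carries a benzene ring with bromine at the position opposite its point of attachment. In the tert-butyl member, C5 carries a quaternary carbon with three methyl groups. The second product is in each case an alkene between C5 and C2, with that same group on C5.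

Every barrier below is an electronic energy at B3LYP-D3(BJ)/def2-SVP; no structure is optimised anew in the solvent model: the geometries are the gas-phase ones; either member's barrier starts from the reactant at its lowest located minimum; a gap is called only where it is larger than 1.0 kcal/mol.

The 4-bromophenyl member comes to a barrier of 32.0 kcal/mol in the gas phase, the tert-butyl member to one of 36.3 kcal/mol; between the two lies a gap of 4.3 kcal/mol, the 4-bromophenyl member being the lower.

The 4-bromophenyl member's barrier stands at 26.2 kcal/mol and the tert-butyl member's at 33.4 kcal/mol in a conductor-like polarizable continuum model of acetonitrile; the gap is 7.2 kcal/mol, and the lower barrier is the 4-bromophenyl member's.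

The barriers move by -5.8 kcal/mol for the 4-bromophenyl member and by -2.9 kcal/mol for the tert-butyl member between the gas phase and the conductor-like model of acetonitrile; with its sign, as the tert-butyl member's barrier less the 4-bromophenyl member's, the gap reads +4.3 kcal/mol and then +7.2 kcal/mol: a move of 2.9 kcal/mol.

Taking the counted pairs of the class together, 196 pairs of 106 reactions, a single barrier moves by a median of 4.3 kcal/mol, the gap of a pair by a median of 1.4 kcal/mol, signs left aside; eight of ten gaps keep within 3.1 kcal/mol; where the gap is called in the gas phase, in 151 pairs, the order holds in the conductor-like model of acetonitrile in 140, turns in none and is too close to call in 11; this pair is among those counted.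

With a further pair of the class in view, what the gap is in the gas phase serves as the estimate in the conductor-like model of acetonitrile, and 3.1 kcal/mol is what eight of ten keep within; against a gap's 1.4 kcal/mol, a barrier's own median move is 4.3 kcal/mol: twice as much or more; the 3.1 kcal/mol comes from the spread of the gaps' moves and holds nothing of the error of the continuum model.

Here the gap moves by 2.9 kcal/mol and so lies within the 3.1 kcal/mol that eight of ten keep; the 4-bromophenyl member has the lower barrier in the gas phase and in the conductor-like model of acetonitrile alike: the order holds.

How often such an estimate holds was counted on some computed cases of the class; for further cases it may hold less often.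

Outside that comparison, on the same geometries, the more reliable ωB97M-V/def2-TZVP gives gas-phase barriers of 39.2 kcal/mol for the 4-bromophenyl member and 40.8 kcal/mol for the tert-butyl member.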